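Before any number, what did the forecaster have? It saw the structures, the bonds that change, the level and the medium; it saw no energy and no length from the calculation. The step is drawn as `c1cc(CNC(N2C[C@@H]([C@H:1]([C@@H:5]([C@H]2CO)[O:2][C:6](=[O:4])C)O)NC(=O)C)=S)ccc1>>C(N[C@H]1CN(C(NCc2ccccc2)=S)[C@H](CO)[CH:5]=[C:1]1O)(=O)C.[OH:4][C:6](C)=[O:2]`. The drawing shows a loss of acetic acid from an acetate.

The reactant is built on a six-membered ring that holds one nitrogen. C5 carries the acetate through O2, and C6 of that acetate carries O2 and a doubly bonded O4. Next to C5 in the ring stands C1, which bears a hydroxyl group and H1. As drawn, O4-H1 forms, C5-O2 breaks and C1-H1 breaks. In the products C5-C1 turns into a double bond, O2-C6 becomes double and C6-O4 drops to a single bond.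

What can be reasoned from that alone? The forecaster pictured one concerted step in which O4 takes H1 from C1 while C5-O2 breaks. It reasoned that the carbon-oxygen bond would break ahead of the proton transfer, which would give the transition state ion-pair character with a partly cationic C5. It reasoned that a secondary C5 would lower the barrier, but that the electron-poor neighbours on both sides would disfavour positive charge there. It reasoned that the hydroxyl on C1 would acidify H1 slightly. The forecaster argued that nothing would stabilise the charge separation in the gas phase. The forecaster expected C5-O2 to be stretched and C1-H1 to be elongated at the saddle point. The forecaster guessed a figure for the barrier, and it guessed a length for each of these two bonds.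

What stands behind the numbers that can test this? Both energies and geometries rest on a neural network potential named OrbMol v2. The potential aims to copy ωB97M-V in def2-TZVPD. Every electronic energy holds a correction from a small network trained on similar steps at the potential's target DFT level. Gas-phase electronic energy is meant, counted from the minimum at the start of the path.

How high is the climb, then? The computation gives a 51.7 kcal/mol barrier. The blind forecast of 46.0 kcal/mol for the barrier proved 5.7 kcal/mol too low. The barrier comes from one initial conformer.

And how do the two sides of the step compare in energy? The step comes with an energy change of -4.9 kcal/mol between the path's two minima, the products lying together as one complex.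

What lengths belong to the bond that forms? The optimised structures have O4-H1 measuring 1.43 Å in the transition structure and O4-H1 measuring 0.97 Å at the path's end.

A length alone leaves open how far each bond has changed, so a second measure is needed. The bond orders are Wiberg values, from GFN2-xTB. The three bonds of the drawn list appear as O4-H1 with a bond order of 0.26 in the transition structure, C5-O2 with a bond order of 0.31 and C1-H1 with a bond order of 0.53. Around the acetate and in the ring, the computation shows C6-O4 with a bond order of 1.46, O2-C6 with a bond order of 1.44 and C5-C1 with a bond order of 1.30.

Now the two lengths that were put at stake. For the carbon-oxygen bond, the structures show C5-O2 at 1.44 Å at the reactant end of the path and C5-O2 measuring 2.04 Å in the transition structure. The guess of 2.10 Å for C5-O2 lay 0.06 Å too long.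

What remains is the bond to hydrogen on C1, with C1-H1 at 1.09 Å at the start of the path and C1-H1 measuring 1.25 Å at the transition state. The forecast of 1.32 Å for C1-H1 proved 0.07 Å too long. The electronic energies contain no zero-point energy, while a hydrogen moves in this step.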